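Look at what is drawn first. The cyano member starts from the selenoxide `C[Se@:7](=[O:1])[C:5]1(C#N)CCCCC[CH2:8]1`. C5 sits in a seven-membered ring and carries both Se7 and the cyano group. O1 sits on Se7, and the neighbouring ring carbon C8 carries H8. The formyl member, `C[Se@@:7](=[O:1])[C:5]1(C=O)CCCCC[CH2:8]1`, has a formyl group on C5 where the other has its cyano group, and nothing else is changed.

The step as drawn for the cyano member is `C[Se@:7](=[O:1])[C:5]1(C#N)CCCCC[CH2:8]1>>C[Se:7][OH:1].N#C[C:5]1=[CH:8]CCCCC1`. H8-O1 forms, H8-C8 breaks and C5-Se7 breaks. C8-C5 rises to a double bond, and Se7-O1 drops to a single bond. What leaves is `C[Se]O` in both members, and the ring alkene keeps the varied group on C5. The one change therefore sits directly on a reacting atom, one that loses its bond to selenium and ends up on the new double bond.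

The forecaster reasoned that the group on C5 would be the main handle on the barrier. It argued that a formyl group would be the stronger pi acceptor and that its planar carbonyl would overlap with the forming double bond better than the cylindrical triple bond of a cyano group. The forecaster expected the cyano group to pull harder through the sigma framework, and it reasoned that this pull would work against the elimination because C5 would lose electron density as selenium left. The forecaster concluded that the formyl member would have the lower barrier, and it guessed a size for the gap.

Here the level is ωB97M-V/def2-TZVP//B3LYP-D3(BJ)/def2-SVP in the gas phase, energies are told in electronic energy and a barrier is measured from the reactant at its lowest located minimum, save where something else is named. On the two barriers, the blind forecast that the formyl member would have the lower barrier holds: the barrier in electronic energy above the reactant at its lowest located minimum at ωB97M-V/def2-TZVP//B3LYP-D3(BJ)/def2-SVP in the gas phase for the cyano member, 23.1 kcal/mol, is higher than that for the formyl member, 19.7 kcal/mol. The blind forecast of 1.5 kcal/mol for the gap by which the formyl member would lie below the other, both barriers taken in electronic energy above the reactant at its lowest located minimum at ωB97M-V/def2-TZVP//B3LYP-D3(BJ)/def2-SVP in the gas phase, came out 1.9 kcal/mol too small, which counts as a hit. With the cyano group on C5, the barrier in electronic energy above the reactant at its lowest located minimum at ωB97M-V/def2-TZVP//B3LYP-D3(BJ)/def2-SVP in the gas phase of the cyano member lies 3.4 kcal/mol above that of the formyl member. The barrier in electronic energy above the reactant at its lowest located minimum at B3LYP-D3(BJ)/def2-SVP in the gas phase for the formyl member, 8.5 kcal/mol, is lower than that for the cyano member, 12.5 kcal/mol.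

Now the two transition states, where the reacting atoms form a ring of five atoms in each member; the formyl one is s-cis. Start at the atom that carries the change, C5. C5-Se7 at the transition state of the cyano member, 2.61 Å, is shorter than that bond at the transition state of the formyl member, 2.65 Å. Next comes the hydrogen on C8. H8-C8 at the transition state of the cyano member, 1.27 Å, is longer than that bond at the transition state of the formyl member, 1.23 Å.

To see how far the bonds have come, bond orders are Wiberg bond orders in the IAO basis, at B3LYP-D3(BJ)/def2-SVP. The mean share of their change in bond order that the three forming and breaking bonds have made at the transition state of the formyl member, 43%, and that at the transition state of the cyano member, 44%, are about the same. Within each member, H8-C8 and H8-O1 are about equally far along at the transition state of the formyl member. Likewise, at the transition state of the cyano member, H8-C8 and H8-O1 are about equally far along. For the evenness of the change, the synchronicity at the transition state of the cyano member, 0.91, is larger than that at the transition state of the formyl member, 0.84. As for the place on the path, the transition state is central in both members. At the end of the step, the reaction energy in electronic energy between the separate, relaxed molecules of the two sides at ωB97M-V/def2-TZVP//B3LYP-D3(BJ)/def2-SVP in the gas phase for the cyano member, -2.9 kcal/mol, is higher than that for the formyl member, -4.9 kcal/mol.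

The remaining bond is H8-O1. H8-O1 at the transition state of the formyl member, 1.42 Å, is longer than that bond at the transition state of the cyano member, 1.35 Å. Does the H8-O1 distance go along with the barrier in this pair?

In this pair the lower barrier in electronic energy above the reactant at its lowest located minimum at ωB97M-V/def2-TZVP//B3LYP-D3(BJ)/def2-SVP in the gas phase goes with the longer H8-O1 distance at the transition state.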